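`[F:4][C:7][Cl:8].CC[SiH3:3]`

Let us start at the board with the carbon C7. It carries a fluorine, F4, and a chlorine, Cl8, and those are its only two neighbours as drawn. On the other partner, Si3 carries an ethyl group and three hydrogens, and one of those hydrogens is H3. We write the whole step out: `[F:4][C:7][Cl:8].CC[SiH3:3]>>CC[SiH2:3][C@@H:7]([F:4])[Cl:8]`.

As drawn, from left to right, this step is an insertion of a singlet carbene into the Si-H bond of a hydrosilane.

Reading the drawing, C7-Si3 forms, C7-H3 forms and Si3-H3 breaks. How high is the saddle point between these two ends? When we say "the barrier", which number do we mean, and counted from where?

We need terms before any energy goes on the board: here the level is ωB97M-V/def2-TZVP//B3LYP-D3(BJ)/def2-SVP in the gas phase, energies are told in electronic energy and a barrier is measured from the separated molecules, save where something else is named. For this step the calculation gives a barrier of 6.0 kcal/mol in electronic energy above the separated molecules at ωB97M-V/def2-TZVP//B3LYP-D3(BJ)/def2-SVP in the gas phase.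

Now we keep the saddle point and the zero and go through the kinds of energy, one at a time. Zero-point energy comes in, and we write a barrier of 7.0 kcal/mol in electronic energy with zero-point energy above the separated molecules at ωB97M-V/def2-TZVP//B3LYP-D3(BJ)/def2-SVP in the gas phase.

The enthalpy of activation is the heat taken up at constant pressure in going from the starting molecules to the transition state. On that scale we have a barrier of 6.4 kcal/mol in enthalpy above the separated molecules at ωB97M-V/def2-TZVP//B3LYP-D3(BJ)/def2-SVP in the gas phase.

Free energy comes next, and the board shows a barrier of 18.4 kcal/mol in free energy (harmonic, 1 atm) above the separated molecules at ωB97M-V/def2-TZVP//B3LYP-D3(BJ)/def2-SVP in the gas phase. With the treatment of the low modes in place, the entry is a barrier of 19.0 kcal/mol in free energy (low modes after Grimme, 1 atm) above the separated molecules at ωB97M-V/def2-TZVP//B3LYP-D3(BJ)/def2-SVP in the gas phase.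

The standard state is the last thing we vary. The harmonic treatment now stands at a barrier of 16.5 kcal/mol in free energy (harmonic, 1 M) above the separated molecules at ωB97M-V/def2-TZVP//B3LYP-D3(BJ)/def2-SVP in the gas phase. Its partner entry is a barrier of 17.1 kcal/mol in free energy (low modes after Grimme, 1 M) above the separated molecules at ωB97M-V/def2-TZVP//B3LYP-D3(BJ)/def2-SVP in the gas phase.

From where do we count? Moving the zero, we write a barrier of 8.1 kcal/mol in electronic energy above the complex of the two partners at ωB97M-V/def2-TZVP//B3LYP-D3(BJ)/def2-SVP in the gas phase. The free-energy entry on this zero is a barrier of 12.5 kcal/mol in free energy (harmonic, 1 M) above the complex of the two partners at ωB97M-V/def2-TZVP//B3LYP-D3(BJ)/def2-SVP in the gas phase.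

How far apart do the two zeros lie? Counted from the complex of the two partners the barrier in electronic energy at B3LYP-D3(BJ)/def2-SVP in the gas phase is 3.1 kcal/mol higher than counted from the separated molecules. Keep basis-set superposition in mind: with a double-zeta basis, partners that sit close use each other's basis functions, so the complex and the saddle point both come out a few kcal/mol too low relative to the separated molecules.

Where does the step lead? It ends at `CC[SiH2:3][C@@H:7]([F:4])[Cl:8]`, where C7 carries F4, Cl8, Si3 and the former H3.

We find a -66.7 kcal/mol reaction energy in electronic energy between the minima at the two ends of the path at ωB97M-V/def2-TZVP//B3LYP-D3(BJ)/def2-SVP in the gas phase.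

The calculation returns a -67.3 kcal/mol reaction energy in electronic energy between the minima at the two ends of the path at B3LYP-D3(BJ)/def2-SVP in the gas phase.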